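Seeing `Fc1ccc(/[N:11]=[CH:10]/c2cccc(F)c2C(F)(F)F)cc1.O=[C:5]([C@H]1CCC[N:2]1[C:6]1=[CH:4]COCC1)[OH:8]>>O=[C:5]([C@H]1CCC/[N+:2]1=[C:6]1/CCOC[C@@H:4]1[C@@H:10](c1cccc(F)c1C(F)(F)F)[NH:11]c1ccc(F)cc1)[O-:8]`, the forecaster thought that an acid of this kind would be too weak to protonate a weakly basic neutral imine on its own. The reaction is an addition of a proline enamine to an imine. OrbMol v2, a neural network potential, gave the structures and energies.

What do the structures show? The substrate carries a fluorophenyl group on N11 and, on C10, an aryl ring with a fluorine and a trifluoromethyl group. The pyranone proline enamine joins N2 of the proline ring to C6 of a six-membered ring that holds one oxygen, and C4 is the other carbon of the double bond at C6. The acid group, with C5 and O8, stands on the carbon next to N2. On going to the product, C10-C4 forms, N11-H8 forms and H8-O8 breaks. C6-C4 drops to a single bond, N2-C6 rises to a double bond and N11-C10 drops to a single bond. In the product N2 bears a positive charge and O8 a negative one.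

Where should the proton stand at the transition state? The forecaster reasoned that its transfer would become favourable only as C10-C4 shortened and N11 gained electron density. It expected H8 to be shared between O8 and N11, closer to O8. The forecaster pictured H8-O8 stretched beyond its normal length.

How high should the barrier be? The forecaster argued that the conjugation of the enamine and the imine would have to be broken. It reasoned that the organised ring would add a further cost. The forecaster assumed that the proton transfer would neutralise the negative charge developing on N11.

Now the calculation, and energies come first. Read electronic energy, gas phase, counted from the complex of the two partners, unless said otherwise. The step has a barrier that comes to 16.6 kcal/mol. Only one starting conformer was followed. The blind forecast of 12.0 kcal/mol for the barrier turned out 4.6 kcal/mol too low. It also has a reaction energy that comes to 0.7 kcal/mol between the minima at the two ends of the path. One correction fitted to DFT is in the numbers, the saddle point lowered by three tenths of a kcal/mol.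

What of the new carbon-carbon bond? The Wiberg bond orders come from GFN2-xTB. The saddle point has C10-C4 measuring 2.29 Å at the transition state and a C10-C4 bond order of 0.29. The product shows C10-C4 measuring 1.59 Å at the product end of the path.

And the bonds around it? On the enamine side the saddle point shows a C6-C4 bond order of 1.39 at the transition state and an N2-C6 bond order of 1.36. On the imine side it shows an N11-C10 bond order of 1.39, and the acid group there has an O8-C5 bond order of 1.41.

Where is the proton, seen from O8? The reactant has H8-O8 measuring 0.98 Å at the reactant end of the path. The saddle point has an H8-O8 bond order of 0.09 at the transition state and H8-O8 measuring 1.64 Å. The forecast of 1.20 Å for H8-O8 turned out 0.44 Å too short.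

And seen from N11? The product has N11-H8 measuring 1.02 Å at the product end of the path. The saddle point has an N11-H8 bond order of 0.80 at the transition state and N11-H8 measuring 1.05 Å. The forecast of 1.32 Å for N11-H8 turned out 0.27 Å too long. The potential imitates ωB97M-V/def2-TZVPD.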